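`O=c1o[cH:5][cH:8][cH:4][c:2]1C(F)(F)F.c1coc([C:1]#[CH:9])c1>>O=C1O[C@H:5]2[CH:8]=[CH:4][C@:2]1(C(F)(F)F)[C:1](c1ccco1)=[CH:9]2`

`O=c1o[cH:5][cH:8][cH:4][c:2]1C(F)(F)F.[CH:1]#[CH:9]>>O=C1O[C@H:5]2[CH:8]=[CH:4][C@:2]1(C(F)(F)F)[CH:1]=[CH:9]2`

The pair shown is made of two reactions of a single class: each time, from left to right as drawn, a Diels-Alder reaction of a 2-pyrone with an alkyne.

The one change between the two structures is the group on C1: a 2-furyl ring in the 2-furyl member, a hydrogen atom in the hydrogen member. On the left-hand side of each reaction stand two molecules: a six-membered pyrone ring with a trifluoromethyl group on C2, and an alkyne whose triple bond joins C1 and C9. The pyrone ring has C2, C4, C8 and C5 in a row, and C5 is the ring carbon joined to the ring oxygen. On the right-hand side of each reaction stands one molecule. It has two new bonds, C2-C1 and C5-C9, and these close a new six-membered ring of carbon atoms: C1, C2, C4, C8, C5 and C9. No bond between two atoms is gone. C2-C4 drops to a single bond, C8-C5 drops to a single bond, and C4-C8 rises to a double bond. C1-C9 is a triple bond on the left-hand side and a double bond on the right-hand side. The changed group sits on C1 itself, an atom whose bonds change: on the left-hand side it is on a carbon of the triple bond, and on the right-hand side it is on a carbon of the new double bond, with C1 bonded to C2.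

Neither the kind of energy nor the medium changes: each number is an electronic reaction energy in the gas phase; at neither level is a structure relaxed again: reactants and products stand as optimised at B3LYP-D3(BJ)/def2-SVP; reaction energies are ranked with their signs, the more negative being the lower, and not ranked at 1.0 kcal/mol or less apart; for both members the reaction energy is taken between the separate, relaxed molecules of the two sides, right-hand side less left-hand side.

The 2-furyl member's reaction energy at B3LYP-D3(BJ)/def2-SVP amounts to -35.5 kcal/mol, the hydrogen member's to -38.8 kcal/mol; the difference comes to 3.3 kcal/mol, and the lower value belongs to the hydrogen member.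

Taken at B3LYP-D3(BJ)/def2-TZVP, the reaction energy is -27.1 kcal/mol in the 2-furyl member's case and -31.8 kcal/mol in the hydrogen member's: a difference of 4.7 kcal/mol, and the hydrogen member lies lower.

Run the hydrogen member's reaction forwards and the 2-furyl member's backwards, on paper: the energy of that exchange is the hydrogen member's reaction energy less the 2-furyl member's.

The shifts from B3LYP-D3(BJ)/def2-SVP to B3LYP-D3(BJ)/def2-TZVP are +8.4 kcal/mol (the 2-furyl member) and +7.0 kcal/mol (the hydrogen member); the difference between the two changes by 1.4 kcal/mol, from -3.3 kcal/mol to -4.7 kcal/mol.

Within the class (550 counted pairs from 320 reactions), the median shift of a reaction energy is 7.0 kcal/mol in size, the median change of a difference 0.6 kcal/mol; eight in ten differences change by 1.0 kcal/mol or less; of 430 pairs with a lower member at B3LYP-D3(BJ)/def2-SVP, that member is still the lower at B3LYP-D3(BJ)/def2-TZVP in 391, the other one in none, and the call is too close in 39; this pair is one of the pairs counted for the class.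

If a pair is a new one of this class, estimate the difference at B3LYP-D3(BJ)/def2-TZVP by the one at B3LYP-D3(BJ)/def2-SVP; eight times out of ten the two lie within 1.0 kcal/mol; in 391 of the 430 ranked pairs the lower member stays the same; single reaction energies are shifted at least twice as much, 7.0 kcal/mol against 0.6 kcal/mol in the median; the 1.0 kcal/mol reflects how the differences scatter, not how accurate either level is.

Held against that rule, this pair's difference changes by 1.4 kcal/mol, outside the rule's 1.0 kcal/mol; the hydrogen member stays the lower member, at B3LYP-D3(BJ)/def2-SVP and at B3LYP-D3(BJ)/def2-TZVP.

How often such an estimate holds was counted on some computed cases of the class; for further cases it may hold less often.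

On the same geometries the more reliable ωB97M-V/def2-TZVP gives reaction energies of -37.7 kcal/mol for the 2-furyl member and -40.6 kcal/mol for the hydrogen member.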